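`C[B:9](C)[CH2:7][C:4](c1ccc([N+](=O)[O-])cc1)=[O:8]`

Two methyl groups sit on the boron atom B9, and a para-nitrophenyl group sits on the carbonyl carbon C4, in the reaction as drawn: `C[B:9](C)[CH2:7][C:4](c1ccc([N+](=O)[O-])cc1)=[O:8]>>C[B:9](C)[O:8][C:4](c1ccc([N+](=O)[O-])cc1)=[CH2:7]`. As drawn, from left to right, this step is a 1,3-shift of boron from carbon to oxygen in an alpha-boryl ketone. The reactant, `C[B:9](C)[CH2:7][C:4](=[O:8])c1ccc([N+](=O)[O-])cc1`, is a ketone in which C4 carries three partners: O8 through a double bond, the aryl ring through a single bond, and the methylene carbon C7 through a single bond. C7 bears two hydrogens and links C4 to B9. B9 is bonded to three carbons, namely C7 and the two methyl carbons, and O8 is bonded to C4 alone. On the aryl ring the nitro group stands para to C4; its nitrogen and one of its oxygens carry the only formal charges in the molecule, plus and minus, and these appear unchanged in the product. Four bonds change, all among the atoms B9, C7, C4 and O8. B9-O8 forms and B9-C7 breaks. C7-C4 rises to a double bond, and C4-O8 drops to a single bond. The two methyl groups remain on B9, the aryl ring remains on C4, and the two hydrogens remain on C7; none of these bonds is among the four. The product, `[CH2:7]=[C:4]([O:8][B:9](C)C)c1ccc([N+](=O)[O-])cc1`, has a new boron-oxygen bond and a new carbon-carbon double bond: B9 now bears O8 in place of C7, O8 bridges B9 and C4, and C7 is a methylene end doubly bonded to C4. Counted from the reactant at its lowest located minimum: electronic energies, gas phase, geometries from B3LYP-D3(BJ)/def2-SVP throughout. 10.2 kcal/mol at B3LYP-D3(BJ)/def2-SVP, 9.4 kcal/mol at ωB97M-V/def2-TZVP: this step's barrier moves by -0.8 kcal/mol between the two. The class's own record, 50 steps computed alike: a median move of -1.9 kcal/mol, eight of ten from -2.9 kcal/mol to -0.8 kcal/mol: this step lies at the upper edge of that span. In eight of ten or more of these steps the class's median, added to the barrier at B3LYP-D3(BJ)/def2-SVP, gave the barrier at ωB97M-V/def2-TZVP to within 1.1 kcal/mol: on a next step of the class computed alike allow for that much. For this step the sum is 8.3 kcal/mol and the barrier at ωB97M-V/def2-TZVP 9.4 kcal/mol: 1.1 kcal/mol apart, within the allowance; with nothing added the two barriers lie 0.8 kcal/mol apart; this step is one of the 50 steps counted.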